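I read the drawing before anything else. The reactant is `C[CH:4](C)[CH2:3][NH:2][CH2:9]C(=O)O`. N2 sits in the middle as a secondary amine. On one side it carries the methylene C3, and C3 carries C4, a carbon with two methyl groups. On the other side N2 carries C9, and C9 bears the carboxylic acid group and the hydrogen H9.

Now the products: `C[CH2:4]C` and `[O-]/C(O)=[CH:9]/[NH+:2]=[CH2:3]`. I compare the pictures. C4-C3 breaks. C9-H9 breaks. C4-H9 forms. In the drawn product C3-N2 rises to a double bond, as does the bond from C9 to the carboxyl carbon, the acid's C=O drops to a single bond, and N2 bears a formal positive charge while one oxygen of the former acid group bears a formal negative one. The reacting atoms H9, C9, N2, C3 and C4 make a ring of five atoms at the transition state. I commit to that: a hydrogen handed from C9 to C4, and one molecule split into two.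

What would one expect without numbers? The forecaster reasoned that a neutral reactant split into an alkane and a charge-separated partner in the gas phase should give a product lying high in energy. It reasoned that the five-atom ring would be a tight arrangement for a hydrogen transfer. The forecaster thought the carboxyl group would take up charge developing at C9, and it thought N2 would support C3 as the carbon-carbon bond gives way. Even with these helps it expected a very high barrier. For the geometry, the forecaster pictured C9-H9 as well stretched, and it expected C4-H9 to be still somewhat long. It concluded that the breaking bond to hydrogen would be further along than the forming one.

Now the saddle point itself. How long are the three bonds there? The calculation gives lengths of 1.47 Å for C4-H9 and 2.54 Å for C4-C3 and 1.34 Å for C9-H9 at the transition state. On the forming bond: the forecast of 1.38 Å for C4-H9 was 0.09 Å too short, which counts as a hit. On the breaking bond to hydrogen: the forecast of 1.42 Å for C9-H9 was 0.08 Å too long, which counts as a hit.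

Lengths alone do not tell me how far each bond has changed. I need bond orders, and I fix what they mean: the bond orders are of Wiberg's kind, in the IAO basis and the charges are IAO charges, at B3LYP-D3(BJ)/def2-SVP on the data set's geometries. On how far each has come: C4-H9 has made 44% of its change in bond order at the transition state, and C9-H9 has made 46% of its change in bond order. For the carbon-carbon bond, C4-C3 has made 63% of its change in bond order. On the two bonds to H9: the blind forecast that C9-H9 would be further along than C4-H9 at the transition state stays open: the calculation does not settle it. Averaged, the three forming and breaking bonds have made 51% of their change in bond order on average at the transition state. Where does that place the saddle point between the two sides? By the calculation, this is a central transition state. I also look at the bond from N2 to the methylene, where the calculation finds a C3-N2 bond order of 1.33 at the transition state.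

Does the hydrogen carry much charge in the ring? The calculation shows H9 with a charge of 0.14 e, between C4 with a charge of -0.22 e and C9 with a charge of -0.24 e.

Now I need energies, and the convention comes with them: the level is B3LYP-D3/TZVP in the gas phase and the energies are given in electronic energy, unless something else is named; a barrier is counted from the reactant as the data set optimised it on its own. The energies are the RGD1 data set's own, at B3LYP-D3/TZVP; the set assigned the saddle point to this reaction with a trained classifier and reports no path followed from it at a DFT level; bond orders and charges are ours, at B3LYP-D3(BJ)/def2-SVP on the data set's geometries. How high is the climb? The calculation gives a barrier in electronic energy at B3LYP-D3/TZVP in the gas phase (above the reactant as the data set optimised it on its own) that comes to 85.5 kcal/mol. On the barrier: the blind forecast of 68.0 kcal/mol for the barrier in electronic energy at B3LYP-D3/TZVP in the gas phase (above the reactant as the data set optimised it on its own) was 17.5 kcal/mol too low. How do the two sides compare? The calculation gives a reaction energy in electronic energy at B3LYP-D3/TZVP in the gas phase (between the molecules of the two sides, each as the data set optimised it on its own) that comes to 31.8 kcal/mol. For the way back, propane and its partner face a reverse barrier of 53.7 kcal/mol in electronic energy at B3LYP-D3/TZVP in the gas phase (above the separate products, each as the data set optimised it on its own).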